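`COC(=O)[C:7](C#N)=[N+:8]=[N-:3].CCC[C:6]#[N:5]`

Question: how high is the barrier of this step, and what exactly does the word barrier stand for?

The ring of five atoms in which the bonds change, C7, N8, N3, N5 and C6, is drawn in `COC(=O)[C:7](C#N)=[N+:8]=[N-:3].CCC[C:6]#[N:5]>>CCC[C:6]1=[N:5][N:3]=[N:8][C@@:7]1(C#N)C(=O)OC`. On the left, C7 carries the ester group and a cyano group and is bonded to the chain of N8 and N3. The partner brings a propyl chain on C6 and the triple bond C6-N5. New bonds form at C7-C6 and N3-N5, C7-N8 drops to a single bond, and the triple bond C6-N5 becomes a double bond. The product is a five-membered ring, and C7 now has four different neighbours.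

The step drawn here, read from left to right, is a 1,3-dipolar cycloaddition of a diazo compound to a cyano group.

What is open can be put as three questions. How high does the saddle point lie? What happens to that height from one kind of energy to the next? And what happens to it on the same structures at another level of theory?

Unless something else is named, barriers are counted from the separated molecules and given in electronic energy, in the gas phase, at ωB97M-V/def2-TZVP//B3LYP-D3(BJ)/def2-SVP. The calculation gives a 30.1 kcal/mol barrier in electronic energy above the separated molecules at ωB97M-V/def2-TZVP//B3LYP-D3(BJ)/def2-SVP in the gas phase. That is the bare starting number, and vibrations have not yet entered it. What do zero-point energy and enthalpy make of it? The first kind comes out as a 30.6 kcal/mol barrier in electronic energy with zero-point energy above the separated molecules at ωB97M-V/def2-TZVP//B3LYP-D3(BJ)/def2-SVP in the gas phase. The second comes out as a 30.2 kcal/mol barrier in enthalpy above the separated molecules at ωB97M-V/def2-TZVP//B3LYP-D3(BJ)/def2-SVP in the gas phase.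

And free energy? Here the computed value is a 43.4 kcal/mol barrier in free energy (harmonic, 1 atm) above the separated molecules at ωB97M-V/def2-TZVP//B3LYP-D3(BJ)/def2-SVP in the gas phase. The treatment of low modes after Grimme places the entropy of each vibration between that of a harmonic oscillator and that of a free rotor, closer to the rotor the softer the vibration, while zero-point energy and enthalpy stay harmonic. With that treatment the step has a 44.4 kcal/mol barrier in free energy (low modes after Grimme, 1 atm) above the separated molecules at ωB97M-V/def2-TZVP//B3LYP-D3(BJ)/def2-SVP in the gas phase. The choice of standard state remains. On the other standard state, the harmonic treatment yields a 41.5 kcal/mol barrier in free energy (harmonic, 1 M) above the separated molecules at ωB97M-V/def2-TZVP//B3LYP-D3(BJ)/def2-SVP in the gas phase. The treatment after Grimme yields a 42.5 kcal/mol barrier in free energy (low modes after Grimme, 1 M) above the separated molecules at ωB97M-V/def2-TZVP//B3LYP-D3(BJ)/def2-SVP in the gas phase.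

Now the level of theory, with the geometries left as they are. Side by side, one set of structures, the saddle point and the minima on both sides as optimised at B3LYP-D3(BJ)/def2-SVP, gives a barrier in electronic energy above the separated molecules in the gas phase of 25.6 kcal/mol at B3LYP-D3(BJ)/def2-SVP, 29.4 kcal/mol at B3LYP-D3(BJ)/def2-TZVP, 32.6 kcal/mol at ωB97X-D/def2-TZVP and 30.1 kcal/mol at ωB97M-V/def2-TZVP. Seen from the level of the geometry, going from B3LYP-D3(BJ)/def2-SVP to B3LYP-D3(BJ)/def2-TZVP//B3LYP-D3(BJ)/def2-SVP, in electronic energy in the gas phase, raises the barrier, counted from the separated molecules, by 3.8 kcal/mol. On the same footing, going from B3LYP-D3(BJ)/def2-SVP to ωB97X-D/def2-TZVP//B3LYP-D3(BJ)/def2-SVP, in electronic energy in the gas phase, raises the barrier, counted from the separated molecules, by 7.0 kcal/mol.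

Where does the step lead once the ring has closed? The step shows a 14.1 kcal/mol reaction energy in electronic energy between the minima at the two ends of the path at B3LYP-D3(BJ)/def2-SVP in the gas phase. The step has an 8.8 kcal/mol reaction energy in electronic energy between the minima at the two ends of the path at ωB97M-V/def2-TZVP//B3LYP-D3(BJ)/def2-SVP in the gas phase.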